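Study notes, ketene plus terminal alkyne. One pair of starting structures, two ways of joining them: `O=[C:4]=[C:3](F)F` and `Clc1ccccc1C[C:8]#[CH:2]`. What differs between the paths is which alkyne carbon ends up on which ketene carbon.

Reading the partners off the drawing: in the ketene, C4 is the carbonyl carbon, double-bonded to the oxygen and to C3, and C3 carries the two fluorines. In the alkyne, C2 is the terminal carbon with its hydrogen, and C8 is the substituted carbon, joined to the methylene group that leads to the ortho-chlorophenyl ring.

The substituted carbon to carbonyl carbon path is drawn as `O=[C:4]=[C:3](F)F.Clc1ccccc1C[C:8]#[CH:2]>>O=[C:4]1[C:3](F)(F)[CH:2]=[C:8]1Cc1ccccc1Cl`. Here C4-C8 forms and C3-C2 forms. In the product `O=C1C(Cc2ccccc2Cl)=CC1(F)F`, the carbon with the side chain is bonded to the carbonyl carbon, and the carbon with the hydrogen is bonded to the difluorinated carbon.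

The unsubstituted carbon to carbonyl carbon path is drawn as `O=[C:4]=[C:3](F)F.Clc1ccccc1C[C:8]#[CH:2]>>O=[C:4]1[C:3](F)(F)[C:8](Cc2ccccc2Cl)=[CH:2]1`. Now C4-C2 forms and C3-C8 forms. In the product `O=C1C=C(Cc2ccccc2Cl)C1(F)F`, the carbon with the side chain is bonded to the difluorinated carbon, and the carbon with the hydrogen is bonded to the carbonyl carbon.

The two products are isomers: each has a four-membered ring with a ketone, a ring double bond and two fluorines on one ring carbon. C3 and C4 stay bonded on both paths, and C2 and C8 stay bonded on both paths, so only the cross links differ. On both, C3-C4 drops to a single bond, and the triple bond of the alkyne becomes the ring double bond. The chlorophenyl ring stays as drawn. Each path is a single reaction step that makes two new bonds.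

One convention for the progress of those bonds: the bond orders are of Wiberg's kind, in the IAO basis, at B3LYP-D3(BJ)/def2-SVP.

Open questions now. At each transition state, how far has each new bond come? Of the two new bonds on a path, which has come further? How high is each barrier, and how far apart do the two barriers lie?

Take the substituted carbon to carbonyl carbon path, where the carbonyl carbon takes C8 and the difluorinated carbon takes C2. C4-C8 has covered 37% of the way to its product bond order at the transition state of the substituted carbon to carbonyl carbon path, and C3-C2 has covered 10% of the way to its product bond order.

Now the unsubstituted carbon to carbonyl carbon path, where the carbonyl carbon takes C2 and the difluorinated carbon takes C8. C4-C2 has covered 35% of the way to its product bond order at the transition state of the unsubstituted carbon to carbonyl carbon path, and C3-C8 has covered 8% of the way to its product bond order.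

On to energies. Unless something else is named, barriers are counted from the separated molecules and given in electronic energy, in the gas phase, at ωB97M-V/def2-TZVP//B3LYP-D3(BJ)/def2-SVP.

Setting the two paths side by side, the barrier in electronic energy above the separated molecules at ωB97M-V/def2-TZVP//B3LYP-D3(BJ)/def2-SVP in the gas phase on the substituted carbon to carbonyl carbon path, 6.7 kcal/mol, and that on the unsubstituted carbon to carbonyl carbon path, 6.4 kcal/mol, are about the same. In the calculation, the barrier in electronic energy above the separated molecules at ωB97M-V/def2-TZVP//B3LYP-D3(BJ)/def2-SVP in the gas phase of the unsubstituted carbon to carbonyl carbon path and that of the substituted carbon to carbonyl carbon path lie 0.3 kcal/mol apart, which counts as about the same. The unsubstituted carbon to carbonyl carbon path and the substituted carbon to carbonyl carbon path lie too close to name a winner.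

Each path also has its reaction energy. The first product comes with a reaction energy on the substituted carbon to carbonyl carbon path of -73.7 kcal/mol in electronic energy between the separate, relaxed molecules of the two sides at ωB97M-V/def2-TZVP//B3LYP-D3(BJ)/def2-SVP in the gas phase. The second product comes with a reaction energy on the unsubstituted carbon to carbonyl carbon path of -74.7 kcal/mol in electronic energy between the separate, relaxed molecules of the two sides at ωB97M-V/def2-TZVP//B3LYP-D3(BJ)/def2-SVP in the gas phase.

Back to the transition states, one question at a time. Which new bond has come further on the first path? At the transition state of the substituted carbon to carbonyl carbon path, C3-C2 is less advanced than C4-C8. And on the second path? At the transition state of the unsubstituted carbon to carbonyl carbon path, C4-C2 is further along than C3-C8. Where do the saddle points stand along their paths? The transition state is early in both paths. How do the two compare in overall bond change? The two paths are about the same in the mean share of their change in bond order that the two forming bonds have made and the synchronicity, all at the transition state.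

One last side-by-side view of the two barriers: the barrier in electronic energy above the separated molecules at B3LYP-D3(BJ)/def2-SVP in the gas phase on the substituted carbon to carbonyl carbon path, 2.0 kcal/mol, and that on the unsubstituted carbon to carbonyl carbon path, 1.7 kcal/mol, are about the same.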